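How close did a forecast made from the structures alone come to the calculated transition state of this step?

Start with what the forecaster could see, and what it could not. It saw the structures, the bonds that change, the level and the medium. No number of the calculation reached it.

Here is the reaction as drawn: `O=c1o[cH:5][cH:3][cH:6][c:4]1C(F)(F)F.COB(OC)[C:1]#[CH:2]>>COB(OC)[C:1]1=[CH:2][C@H:5]2OC(=O)[C@:4]1(C(F)(F)F)[CH:6]=[CH:3]2`. As drawn, from left to right, this step is a Diels-Alder reaction of a 2-pyrone with an alkyne. Partner A is `O=c1o[cH:5][cH:3][cH:6][c:4]1C(F)(F)F`, which bears C3, C4, C5 and C6, and partner B is `[CH:2]#[C:1]B(OC)OC`, which bears C1 and C2.

Read the drawing from left to right. Two bonds form, C4-C1 and C5-C2, and a bridged bicyclic lactone results. C4 carries the trifluoromethyl group and is joined to the carbonyl carbon of the ring, C5 sits next to the ring oxygen, C1 carries the boron group, and C2 is the bare end with its hydrogen.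

The forecaster reasoned that the two new bonds would form to unequal extents at the transition state. It mistakenly reasoned that the ring oxygen pushed electron density onto C5 and made it the nucleophilic end, when in fact that oxygen donates to C3 and C4, and C5 is the electrophilic end of the diene. It expected the boron group to draw density out of the alkyne and to leave C2 as the electrophilic end. Those supposedly matched ends should approach most closely, so C5-C2 should be the shorter forming bond. The forecaster argued that the groups at C4 and C1 would hold that end back, and it expected C4-C1 to be long at the transition state.

For the barrier, the forecaster thought that the pyrone would give up ring stabilisation and that an alkyne would be a sluggish partner. It expected the trifluoromethyl group to weaken the donor ability of the diene. Against these costs it expected some help from the polarisation that the boron group brings. The forecaster judged that bond formation would be neither minimal nor far advanced, and it concluded that the transition state would be central.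

Now the calculation, starting with the geometry. Its saddle point, with a single imaginary frequency of 504i cm-1, has a C5-C2 distance of 1.94 Å at the transition state. The forecast of 2.15 Å for C5-C2 came out 0.21 Å too long. The other new bond appears as a C4-C1 distance of 2.61 Å. The forecast of 2.55 Å for C4-C1 came out 0.06 Å too short, which counts as a hit. In the motion across the saddle point, of the stretching of the two forming bonds in the imaginary mode, C5-C2 makes up 89%, and of the stretching of the two forming bonds in the imaginary mode, C4-C1 makes up 11%.

Next comes the look of the transition state. Charges are IAO charges and bond orders are Wiberg bond orders in the IAO basis, at B3LYP-D3(BJ)/def2-SVP. The saddle point carries C5-C2 with a bond order of 0.48 at the transition state and C4-C1 with a bond order of 0.22. C5-C2 has made 49% of its change in bond order, and C4-C1 has made 23% of its change in bond order. On average the two forming bonds stand at 36% of their change in bond order. The blind forecast that the transition state would be central does not hold: this is an early transition state. In the ring of partner A the optimised structure carries C6-C3 with a bond order of 1.46 at the transition state, C4-C6 with a bond order of 1.40 and C3-C5 with a bond order of 1.29. Between the two alkyne carbons stands C1-C2 with a bond order of 2.40.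

That leaves the height of the climb. Energies are given in electronic energy at ωB97M-V/def2-TZVP//B3LYP-D3(BJ)/def2-SVP in the gas phase, unless something else is named, and a barrier is counted from the separated molecules. Bending the partners into the shape of the saddle point costs energy, and the electronic distortion energy of partner B at B3LYP-D3(BJ)/def2-SVP in the gas phase, 12.3 kcal/mol, is smaller than that of partner A, 22.2 kcal/mol. The 22.2 kcal/mol of electronic energy to distort partner A, the 12.3 kcal/mol of electronic energy to distort partner B and the electronic interaction energy of -22.1 kcal/mol between them add up to the barrier of 12.4 kcal/mol in electronic energy above the separated molecules at B3LYP-D3(BJ)/def2-SVP in the gas phase. The step as drawn comes to a reaction energy in electronic energy between the separate, relaxed molecules of the two sides at ωB97M-V/def2-TZVP//B3LYP-D3(BJ)/def2-SVP in the gas phase that comes to -34.4 kcal/mol. Now the barrier across the methods. Keeping the structures of the saddle point and of the minima on both sides as B3LYP-D3(BJ)/def2-SVP gave them, the barrier in electronic energy above the separated molecules in the gas phase is 12.4 kcal/mol at B3LYP-D3(BJ)/def2-SVP, 14.6 kcal/mol at M06-2X/6-31G(d), 15.6 kcal/mol at PBE0-D3(BJ)/def2-TZVP, 16.4 kcal/mol at ωB97X-D/def2-SVP and 19.5 kcal/mol at ωB97M-V/def2-TZVP. The blind forecast of 25.0 kcal/mol for the barrier in electronic energy above the separated molecules at ωB97M-V/def2-TZVP//B3LYP-D3(BJ)/def2-SVP in the gas phase came out 5.5 kcal/mol too high.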